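What can be read off the drawings before any energy is asked for? The dipole `N#C[C:6]#[N+:9][O-:1]` has a cyano group on C6, then N9 with a formal positive charge, then O1 with a formal negative charge and nothing further attached. The alkene `C[C:4](C)=[CH:8]C#N` carries two methyl groups on C4, and a hydrogen and a cyano group on C8. The two ends of each partner differ, so two ways of joining them can be drawn.

Which bonds does each way make? On the cyano-bearing carbon at oxygen path, C6-C4 forms and O1-C8 forms, and the product is `C[C:4]1(C)[C:6](C#N)=[N:9][O:1][C@H:8]1C#N`. On the cyano-bearing carbon at carbon path, C6-C8 forms and O1-C4 forms, and the product is `CC1(C)ON=C(C#N)[C@@H]1C#N`. Each product is a ring of five atoms.

What would one say from the structures alone? The forecaster reasoned that C6 bears a substituent while O1 bears none. It reasoned that bringing C6 up to the carbon with two methyl groups should be the more demanding approach, and that O1 should find room there. The forecaster argued that the methyl groups would push electron density toward C8, and that C6 should want to bond exactly there. It mistakenly thought that the cyano group on C8 would pull the other way and that the methyl groups should partly offset it, when in fact the cyano group also polarises the double bond toward C8. The forecaster expected that the path joining C6 to C8 would have the lower barrier, and it judged that the gap should be clear without being enormous.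

A sceptic wants the convention settled before hearing any energy: the level is ωB97M-V/def2-TZVP//B3LYP-D3(BJ)/def2-SVP in the gas phase and the energies are given in electronic energy, unless something else is named; a barrier is counted from the separated molecules. On the ranking, the blind forecast that the cyano-bearing carbon at carbon path would have the lower barrier holds: the barrier in electronic energy above the separated molecules at ωB97M-V/def2-TZVP//B3LYP-D3(BJ)/def2-SVP in the gas phase on the cyano-bearing carbon at carbon path, 15.0 kcal/mol, is lower than that on the cyano-bearing carbon at oxygen path, 17.4 kcal/mol. As to the size of the difference, the blind forecast of 3.5 kcal/mol for the gap by which the cyano-bearing carbon at carbon path would lie below the other, both barriers taken in electronic energy above the separated molecules at ωB97M-V/def2-TZVP//B3LYP-D3(BJ)/def2-SVP in the gas phase, came out 1.1 kcal/mol too large, which counts as a hit.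

How do the two barriers stand when set directly against each other? In the calculation, the barrier in electronic energy above the separated molecules at ωB97M-V/def2-TZVP//B3LYP-D3(BJ)/def2-SVP in the gas phase of the cyano-bearing carbon at carbon path lies 2.4 kcal/mol below that of the cyano-bearing carbon at oxygen path. On that count, the cyano-bearing carbon at carbon path is favoured over the cyano-bearing carbon at oxygen path, of the paths computed.

How far have the new bonds come at each saddle point? One definition has to be fixed beforehand: bond orders are Wiberg bond orders in the IAO basis and charges are IAO charges, at B3LYP-D3(BJ)/def2-SVP. For position along the path, the transition state is early in both paths. On one path, C6-C4 has made 34% of its change in bond order at the transition state of the cyano-bearing carbon at oxygen path, and O1-C8 has made 23% of its change in bond order. On its rival, C6-C8 has made 29% of its change in bond order at the transition state of the cyano-bearing carbon at carbon path, and O1-C4 has made 24% of its change in bond order.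

Where does the charge sit on the alkene carbons? The saddle point of one path shows C4 with a charge of 0.06 e at the transition state of the cyano-bearing carbon at oxygen path and C8 with a charge of -0.16 e. That of the other path shows C4 with a charge of 0.13 e at the transition state of the cyano-bearing carbon at carbon path and C8 with a charge of -0.22 e. For the carbon end of the dipole, the charge on C6 at the transition state of the cyano-bearing carbon at oxygen path, -0.02 e, is more negative than that at the transition state of the cyano-bearing carbon at carbon path, 0.01 e. For the oxygen end, the charge on O1 at the transition state of the cyano-bearing carbon at oxygen path, -0.23 e, is more positive than that at the transition state of the cyano-bearing carbon at carbon path, -0.28 e.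

Which charge on O1 goes with which barrier in this pair? In this pair the lower barrier in electronic energy above the separated molecules at ωB97M-V/def2-TZVP//B3LYP-D3(BJ)/def2-SVP in the gas phase goes with the more negative charge on O1 at the transition state.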